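Read as drawn, the step `[H]\N=[CH:7]/[CH:6]=[CH:4]\N=N\[H]>>[H]/N=N/[CH2:4][CH:6]=[C:7]=N` has an imine group on C7 and a diazenyl group on C4, with C6 standing between the two carbons. The class of this step gathers steps that start from one molecule, drawn from a public data set and recomputed at one level, in each of which, as here, a carbon-hydrogen bond forms, a carbon-hydrogen bond breaks, a carbon-carbon single bond becomes a double bond and a carbon-carbon double bond becomes a single bond. In the steps of one class the same bonds change and the same ones share an atom; the members have at most 8 non-hydrogen atoms. The reactant is an open chain of six non-hydrogen atoms and holds no ring. At one end, a nitrogen bearing one hydrogen is double-bonded to C7. C7 carries H7 and is joined to C6 by a single bond. C6 carries one hydrogen and is double-bonded to C4, which carries one hydrogen and the inner nitrogen of the diazenyl group. That nitrogen is double-bonded to the terminal nitrogen, which bears one hydrogen. Reactant and product are isomers, and neither bears a formal charge. The step is a shift of H7 from C7 to C4, within one molecule. The C7-H7 bond breaks and the C4-H7 bond forms. C7-C6 rises to a double bond, and C4-C6 drops to a single bond. At the saddle point, the reacting atoms C4, C6, C7 and H7 form a ring of four atoms. New in the product are a methylene carbon, C4, which bears the former H7 and one further hydrogen, and a carbon C7 that bears no hydrogen and has two double bonds, one to C6 and one to the nitrogen. In this class one molecule passes through the saddle point; its barriers here are measured from the minimum at the reactant end of the path, at B3LYP-D3(BJ)/def2-SVP, on that level's own geometries and harmonic frequencies, the gas ideal at 1 atm, 298.15 K. To the electronic barrier are added the changes in zero-point energy and thermal enthalpy and the entropy term, which is minus the temperature times the change in entropy. This step's barrier is 82.1 kcal/mol in electronic energy and 77.2 kcal/mol in free energy: a correction of -4.9 kcal/mol. Over 194 counted steps of the class: a median correction of -3.8 kcal/mol, -4.5 kcal/mol to -2.9 kcal/mol for four in five; this step's correction lies under that range. The rule to carry over: electronic barrier less 3.8 kcal/mol gives the barrier in free energy, within 0.9 kcal/mol for at least four in five counted steps. On this step the rule predicts 78.3 kcal/mol, the calculation finds 77.2 kcal/mol, 1.1 kcal/mol away, outside the margin.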